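I look first at the groups around the reacting carbons in `Cl[C:1]1=[CH:8][CH:2]=[CH:6]C1.O=C/[CH:5]=[CH:7]/c1ccco1>>O=C[C@H:5]1[C@H:6]2C[C@:1](Cl)([CH:8]=[CH:2]2)[C@@H:7]1c1ccco1`. A chlorine sits on C1 of the five-membered ring, and a methylene carbon ties C1 to C6. On the other partner a formyl group sits on C5 and a furan ring sits on C7. In the product C1-C7 forms and C6-C5 forms, C8-C2 rises to a double bond, and C1-C8, C2-C6 and C7-C5 each drop to a single bond. As drawn, from left to right, this step is a Diels-Alder reaction. The path treated here is exo with the carbonyl s-cis, and the reacting atoms form a ring of six atoms at the transition state.

The forecaster reasoned that the ring would be locked in the reactive shape and pay no conformational penalty. It thought that the formyl group would lower the acceptor orbital of the alkene. The forecaster expected C7 to give up its conjugation with the furan ring on pyramidalizing, and that loss should raise the barrier. It expected a strongly downhill reaction because two pi bonds would become two sigma bonds. The lost conjugation should trim that energy, and the chlorine-bearing bridgehead beside the furan-bearing carbon should trim it further.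

One convention comes first: unless the sentence names something else, read every energy as electronic energy at ωB97M-V/def2-TZVP on geometries from B3LYP-D3(BJ)/def2-SVP in the gas phase and every barrier as measured from the separated molecules. The calculation gives a 13.8 kcal/mol barrier at ωB97M-V/def2-TZVP//B3LYP-D3(BJ)/def2-SVP in the gas phase, in electronic energy, above the separated molecules. The blind forecast of 19.5 kcal/mol for the barrier in electronic energy above the separated molecules at ωB97M-V/def2-TZVP//B3LYP-D3(BJ)/def2-SVP in the gas phase proved 5.7 kcal/mol too high.

That is only the first way of quoting this saddle point. Next comes a 15.5 kcal/mol barrier at ωB97M-V/def2-TZVP//B3LYP-D3(BJ)/def2-SVP in the gas phase, in electronic energy with zero-point energy, above the separated molecules. After that stands a 14.8 kcal/mol barrier at ωB97M-V/def2-TZVP//B3LYP-D3(BJ)/def2-SVP in the gas phase, in enthalpy, above the separated molecules. Going on to free energy, the calculation shows a 29.5 kcal/mol barrier at ωB97M-V/def2-TZVP//B3LYP-D3(BJ)/def2-SVP in the gas phase, in free energy (harmonic, 1 atm), above the separated molecules. The low-mode treatment brings a 30.0 kcal/mol barrier at ωB97M-V/def2-TZVP//B3LYP-D3(BJ)/def2-SVP in the gas phase, in free energy (low modes after Grimme, 1 atm), above the separated molecules. For dissolved molecules the standard state of a free energy is a concentration of a mole per litre, where a gas is counted at a pressure of an atmosphere. That standard state gives a 27.6 kcal/mol barrier at ωB97M-V/def2-TZVP//B3LYP-D3(BJ)/def2-SVP in the gas phase, in free energy (harmonic, 1 M), above the separated molecules. The low-mode version stands at a 28.1 kcal/mol barrier at ωB97M-V/def2-TZVP//B3LYP-D3(BJ)/def2-SVP in the gas phase, in free energy (low modes after Grimme, 1 M), above the separated molecules.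

Where does the count start? Two partners can start apart, or from the complex that they form. The complex as zero gives a 19.7 kcal/mol barrier at ωB97M-V/def2-TZVP//B3LYP-D3(BJ)/def2-SVP in the gas phase, in electronic energy, above the complex of the two partners. From that same zero the free-energy figure is a 23.4 kcal/mol barrier at ωB97M-V/def2-TZVP//B3LYP-D3(BJ)/def2-SVP in the gas phase, in free energy (harmonic, 1 M), above the complex of the two partners. How far apart do the two zeros lie? Counted from the complex of the two partners the barrier in electronic energy at B3LYP-D3(BJ)/def2-SVP in the gas phase is 9.4 kcal/mol higher than counted from the separated molecules. Keep basis-set superposition in mind: with a double-zeta basis, partners that sit close use each other's basis functions, so the complex and the saddle point both come out a few kcal/mol too low relative to the separated molecules.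

That leaves where the step leads. The step comes with a reaction energy of -20.0 kcal/mol at ωB97M-V/def2-TZVP//B3LYP-D3(BJ)/def2-SVP in the gas phase, in electronic energy, between the minima at the two ends of the path. The same path carries a reaction energy of -11.1 kcal/mol at B3LYP-D3(BJ)/def2-SVP in the gas phase, in electronic energy, between the minima at the two ends of the path. The two sides stand at a reaction energy of -26.0 kcal/mol at ωB97M-V/def2-TZVP//B3LYP-D3(BJ)/def2-SVP in the gas phase, in electronic energy, between the separate, relaxed molecules of the two sides. The blind forecast of -28.0 kcal/mol for the reaction energy in electronic energy between the separate, relaxed molecules of the two sides at ωB97M-V/def2-TZVP//B3LYP-D3(BJ)/def2-SVP in the gas phase proved 2.0 kcal/mol too low, which counts as a hit.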